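`C[C@H:3]1[CH2:4][C:1](C(F)F)=[N:9]1`

Bonds to track, made and broken: C4-C3, C4-C1, N9-C3 and C1-N9, all in `C[C@H:3]1[CH2:4][C:1](C(F)F)=[N:9]1>>C/[CH:3]=[N:9]/[C:1](C(F)F)=[CH2:4]`. The step drawn here, read from left to right, is a four-electron ring opening of a 1-azetine.

Start with the reactant, `C[C@H:3]1[CH2:4][C:1](C(F)F)=[N:9]1`. It is a four-membered ring of C1, C4, C3 and N9, read in that order around the ring, and the one double bond drawn in the ring is C1-N9. C1 bears the difluoromethyl group and no hydrogen. C4 is the ring methylene, bonded to C1 and C3. C3 bears a methyl group and one hydrogen, and it is the one stereocentre of the molecule. N9 is bonded to C1 and C3 and to nothing else. No formal charges on either side of the arrow.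

Now the bond changes, one at a time. The ring opens at C4-C3, the ring bond opposite C1-N9. C4-C3 breaks. C4-C1 rises to a double bond. N9-C3 rises to a double bond. C1-N9 drops to a single bond. Note for later: no pair of unbonded atoms gets joined here, and the other three ring bonds all survive with a changed order.

What is new in the product, `[CH2:4]=[C:1](/[N:9]=[CH:3]/C)C(F)F`: it is an open chain, C4 is now a terminal methylene, and C3 has lost its stereocentre and is an imine carbon bearing its methyl group and hydrogen, drawn trans across the new double bond to N9. The difluoromethyl group stays on C1.

On geometries from B3LYP-D3(BJ)/def2-SVP throughout: electronic energies in the gas phase, with barriers from the reactant at its lowest located minimum. Between B3LYP-D3(BJ)/def2-SVP and ωB97M-V/def2-TZVP this step's barrier moves by +2.8 kcal/mol: from 31.9 kcal/mol to 34.7 kcal/mol. Over 328 steps of the class, computed alike, that change has a median of +3.7 kcal/mol; its middle eight tenths run from +2.7 kcal/mol to +5.3 kcal/mol: this step lies inside that span. What to allow for on a next step of this class computed alike: 1.6 kcal/mol around the barrier at B3LYP-D3(BJ)/def2-SVP with the class's median added, as in eight of ten or more of these steps. For this step too the sum came within the allowance: 35.6 kcal/mol, 0.9 kcal/mol from its barrier at ωB97M-V/def2-TZVP.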